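Question: how high is the barrier of the step `C[C@@H:9](c1ccoc1)[OH:7].C1CC1[CH:3]=[O:1]>>C[C:9](c1ccoc1)=[O:7].C1CC1[CH2:3][OH:1]`, and what does its transition state look like?

The forecaster could see the structures, the bonds that change and the level of the calculation, and it could see no computed number. The step drawn here, read from left to right, is an uncatalysed transfer of two hydrogens from an alcohol to a carbonyl group. Partner A is `C[C@H:9]([OH:7])c1ccoc1`, which bears H9, O7, H7 and C9, and partner B is `[O:1]=[CH:3]C1CC1`, which bears O1 and C3.

The drawing alone says a good deal. In partner A, C9 carries a methyl group, a five-membered ring with one oxygen, the hydrogen H9 and the hydroxyl group made of O7 and H7. In partner B, C3 is an aldehyde carbon, doubly bonded to O1 and joined to a three-membered carbon ring. H9 leaves C9 and ends on C3, and H7 leaves O7 and ends on O1. So H9-C9 and O7-H7 break, while H9-C3 and H7-O1 form. C9-O7 rises to a double bond and C3-O1 drops to a single bond. Partner A becomes a ketone and partner B becomes a primary alcohol, and neither ring changes in the drawing.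

The forecaster pictured H9 moving as a hydride from C9 to C3 and H7 moving as a proton from O7 to O1. It argued that the aldehyde carbon would be only weakly electrophilic with no metal or acid at hand. It reasoned that C9 would be only a weak source of hydride. The ring on C9 was thought to ease the departure of the hydride, and the cyclopropyl group on C3 was thought to hinder its arrival slightly. The forecaster inferred the height of the barrier above the complex from these points. The forecaster judged the step to be close to thermoneutral, so the transition state should be central. H7 should stand nearly midway between the two oxygens, with H7-O1 expected to be only marginally longer than O7-H7.

Turning to the calculation, the level is ωB97M-V/def2-TZVP//B3LYP-D3(BJ)/def2-SVP in the gas phase, the energies are given in electronic energy and a barrier is counted from the complex of the two partners, unless something else is named. The transition state has a single imaginary frequency of 1474i cm-1, and the path has a single stage. Across the step the calculation has a -3.4 kcal/mol reaction energy between the minima at the two ends of the path, in electronic energy at ωB97M-V/def2-TZVP//B3LYP-D3(BJ)/def2-SVP in the gas phase.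

Next come the orbitals of the two partners. On this point, the gap from the HOMO of partner A to the LUMO of partner B at B3LYP-D3(BJ)/def2-SVP, 5.3 eV, is smaller than the gap from the HOMO of partner B to the LUMO of partner A at B3LYP-D3(BJ)/def2-SVP, 7.4 eV. The bond orders are of Wiberg's kind, in the IAO basis and the charges are IAO charges, at B3LYP-D3(BJ)/def2-SVP. In these terms, partner A has given up 0.23 e of charge at the transition state, and partner B has taken up 0.23 e of charge at the transition state.

What does reshaping the two partners cost? The electronic distortion energy of partner B at B3LYP-D3(BJ)/def2-SVP in the gas phase, 15.0 kcal/mol, is smaller than that of partner A, 44.2 kcal/mol. The 44.2 kcal/mol of electronic energy to distort partner A, the 15.0 kcal/mol of electronic energy to distort partner B and the electronic interaction energy of -42.7 kcal/mol between them add up to the barrier of 16.5 kcal/mol in electronic energy above the separated molecules at B3LYP-D3(BJ)/def2-SVP in the gas phase.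

For the question as posed, the calculation arrives at a barrier that comes to 32.9 kcal/mol above the complex of the two partners, in electronic energy at ωB97M-V/def2-TZVP//B3LYP-D3(BJ)/def2-SVP in the gas phase. The blind forecast of 34.0 kcal/mol for the barrier in electronic energy above the complex of the two partners at ωB97M-V/def2-TZVP//B3LYP-D3(BJ)/def2-SVP in the gas phase came out 1.1 kcal/mol too high, which counts as a hit.

The geometry comes next, and the oxygen side of the step opens it. H7-O1 is the forming bond there, with an H7-O1 distance of 1.23 Å at the transition state. The forecast of 1.22 Å for H7-O1 came out 0.01 Å too short, which counts as a hit. That bond ends with an H7-O1 distance of 0.98 Å at the product end of the path.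

For O7-H7 the path runs from an O7-H7 distance of 0.97 Å at the reactant end of the path to an O7-H7 distance of 1.16 Å at the transition state. The forecast of 1.20 Å for O7-H7 came out 0.04 Å too long, which counts as a hit.

The carbon side remains. For H9-C9 the path runs from an H9-C9 distance of 1.11 Å at the reactant end of the path to an H9-C9 distance of 1.37 Å at the transition state, next to an H9-C3 distance of 1.32 Å. The forming bond to H9 ends with an H9-C3 distance of 1.11 Å at the product end of the path.

How far have the bonds come at the saddle point? H9-C9 and H9-C3 are about equally far along at the transition state, and at the transition state, H7-O1 and O7-H7 are about equally far along. The bonds to H9 show an H9-C9 bond order of 0.43 at the transition state and an H9-C3 bond order of 0.48. The bonds to H7 show an O7-H7 bond order of 0.47 and an H7-O1 bond order of 0.40. The two carbon-oxygen bonds show a C9-O7 bond order of 1.25 and a C3-O1 bond order of 1.29. The four forming and breaking bonds have made 49% of their change in bond order on average. The blind forecast that the transition state would be central holds: the transition state is central.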